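The bonds to make and to break between the labelled atoms can be read from the drawing: `N#C[C:3]#[N+:8][O-:6].C[C:9](C)=[CH:7]C=O>>C[C:9]1(C)[C:3](C#N)=[N:8][O:6][C@H:7]1C=O`. The step drawn here, read from left to right, is a 1,3-dipolar cycloaddition of a nitrile oxide to an alkene. Two bonds form, C3-C9 and O6-C7. C3-C9 joins the nitrile oxide carbon to the alkene carbon that bears two methyl groups, and O6-C7 joins the nitrile oxide oxygen to the alkene carbon that bears one hydrogen and the aldehyde group. In the nitrile oxide, C3 carries a cyano group and is triple-bonded to N8, which has a formal positive charge; N8 carries O6, which has a formal negative charge. The other molecule is an unsaturated aldehyde, with C9 double-bonded to C7. C9-C7 drops to a single bond, and C3-N8 is drawn as a double bond in the product, which has no formal charges. The product has a five-membered ring of C3, N8, O6, C7 and C9, and C7 is drawn as a stereocentre. At the saddle point the aldehyde group on C7 is s-cis, its oxygen on the same side of its bond to C7 as C9-C7. Each barrier stands above the separated molecules; the structures are the gas-phase ones throughout, and a solvent model is laid on them in single-point calculations; all barriers rest on electronic energies from B3LYP-D3(BJ)/def2-SVP. This step has a barrier of 10.9 kcal/mol in the gas phase and one of 12.1 kcal/mol in a conductor-like polarizable continuum model of acetonitrile: a change of +1.2 kcal/mol. In the class as counted, 1,540 steps, the barrier shifts by a median of +1.6 kcal/mol, in eight of ten steps by +0.8 kcal/mol to +3.0 kcal/mol; this step, itself counted, lies within that span. Turning to a further step of this class, the barrier in the gas phase plus 1.6 kcal/mol serves as the estimate of the one in the conductor-like model of acetonitrile, in most cases within 1.4 kcal/mol, the farthest that the span runs from its median; no error of a continuum model is in that margin, only the spread of the shift; with 1.4 kcal/mol of margin on 1.6 kcal/mol, eight cases of ten share the sign of the shift, while its size runs from +0.8 kcal/mol to +3.0 kcal/mol. Carried out on this step, the rule gives 10.9 kcal/mol plus 1.6 kcal/mol, that is 12.5 kcal/mol, and the calculation in the conductor-like model of acetonitrile has 12.1 kcal/mol; the two lie 0.4 kcal/mol apart, inside the margin; without the 1.6 kcal/mol of the rule the gap is 1.2 kcal/mol.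

How often such an estimate holds was counted on some computed cases of the class; for further cases it may hold less often.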